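`CC(C)(C)O[C@H:4]1[CH:1]=[CH:8][CH2:2]1>>CC(C)(C)O/[CH:4]=[CH:1]/[CH:8]=[CH2:2]`

`CN(C)c1ccc([C@@H:4]2[CH:1]=[CH:8][CH2:2]2)cc1>>CN(C)c1ccc(/[CH:4]=[CH:1]/[CH:8]=[CH2:2])cc1`

Each of the two reactions drawn here, read from left to right, is an electrocyclic ring opening of a cyclobutene.

The two structures differ at one position, the group on C4. The tert-butoxy member carries a tert-butoxy group there, joined to the ring through its oxygen atom; the 4-(dimethylamino)phenyl member carries a benzene ring joined through one ring carbon, with a dimethylamino group on the ring carbon opposite. Apart from that group and the configuration at C4, the two reactants are drawn alike. Each is a cyclobutene, a four-membered carbon ring with one double bond. Around the ring, C4 is bonded to C1, C1 to C8 by the double bond, C8 to C2, and C2 to C4; C2 is a methylene carbon, and C4 bears one hydrogen and the group. In both reactions C4-C2 breaks and the ring opens, with no new bond between atoms that were unbonded. C4-C1 rises to a double bond, C8-C2 rises to a double bond, and C1-C8 drops to a single bond. The varied group stands directly on C4, an atom of the bond that breaks. Each product is an open-chain diene, with its double bonds at C4-C1 and C8-C2, a methylene end at C2, and the group on C4 drawn trans to C8 across C4-C1.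

For either member a barrier is the height above the reactant at its lowest located minimum; the kind of energy and the level stay the same throughout: electronic energy, at B3LYP-D3(BJ)/def2-SVP; which barrier is the lower is said only for gaps over 1.0 kcal/mol; the energies in both media rest on the geometries optimised in the gas phase. The tert-butoxy member comes to a barrier of 23.4 kcal/mol in the gas phase, the 4-(dimethylamino)phenyl member to one of 25.7 kcal/mol; the gap is 2.3 kcal/mol, and the lower barrier is the tert-butoxy member's. In a conductor-like polarizable continuum model of acetonitrile, the tert-butoxy member has a barrier of 23.2 kcal/mol and the 4-(dimethylamino)phenyl member one of 25.1 kcal/mol; between the two lies a gap of 1.9 kcal/mol, the tert-butoxy member being the lower. Going from the gas phase to the conductor-like model of acetonitrile, the barrier of the tert-butoxy member moves by -0.2 kcal/mol, that of the 4-(dimethylamino)phenyl member by -0.6 kcal/mol; the gap, the 4-(dimethylamino)phenyl member's barrier less the tert-butoxy member's, goes from +2.3 kcal/mol to +1.9 kcal/mol: a move of 0.4 kcal/mol. Over 177 counted pairs, made of 120 reactions of this class, the same change of medium moves a barrier by 0.2 kcal/mol in the median and a pair's gap by 0.2 kcal/mol, sizes without sign; eight of ten gaps move by 0.4 kcal/mol or less; of the 110 pairs whose gap is called in the gas phase, the order in the conductor-like model of acetonitrile is the same in 108, the reverse in none and too close to call in 2; the count takes in this pair too. As for a further pair of this class, carry the gap over from the gas phase to the conductor-like model of acetonitrile unchanged and allow 0.4 kcal/mol, which covers eight cases of ten; a single barrier moves no further here than a gap: 0.2 kcal/mol in the median against 0.2 kcal/mol; how true the continuum model is lies outside these numbers. For this pair the gap's move is 0.4 kcal/mol: within the 0.4 kcal/mol that covers eight cases of ten; the order of the two holds, with the tert-butoxy member the lower in the gas phase as in the conductor-like model of acetonitrile.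

How often such an estimate holds was counted on some computed cases of the class; for further cases it may hold less often.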